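A benzene ring in `CC(=O)OCc1cccc[c:2]1[N+:7]#[C-:9]>>CC(=O)OCc1cccc[c:2]1[C:9]#[N:7]` carries two groups on adjacent carbons: at C2 the isocyano group, attached through N7, and on the neighbouring ring carbon an acetoxymethyl group, a methylene linked through oxygen to an acetyl carbonyl. On the left, N7 bears a formal positive charge and C9 a formal negative charge, and the two atoms are joined by a triple bond. C9 has no other neighbour, and neither atom carries hydrogen. On the right, C2 is bonded to C9, N7 is the terminal atom of a cyano group, and no formal charge remains. The C2-C9 bond forms and the C2-N7 bond breaks, while N7 and C9 stay joined by a triple bond on both sides. The six-membered ring and the acetoxymethyl group are drawn unchanged, and the two sides are isomers. The step drawn here, read from left to right, is a rearrangement of an isocyanide to a nitrile.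

The saddle point and the minima on both sides were optimised at B3LYP-D3(BJ)/def2-SVP, and every other level used here is a single point on those geometries. How high is the barrier to exchanging N7 for C9 as the partner of C2? How far does that number differ from level to level? What follows is electronic energy at B3LYP-D3(BJ)/def2-SVP in the gas phase wherever nothing else is named, with each barrier counted from the reactant at its lowest located minimum.

Three single-point levels are taken in turn, and the shift that each one brings comes first. Going from B3LYP-D3(BJ)/def2-SVP to B3LYP/6-31G(d)//B3LYP-D3(BJ)/def2-SVP, in electronic energy in the gas phase, lowers the barrier, counted from the reactant at its lowest located minimum, by 3.3 kcal/mol. Next in that order, going from B3LYP-D3(BJ)/def2-SVP to M06-2X/6-311+G(d,p)//B3LYP-D3(BJ)/def2-SVP, in electronic energy in the gas phase, lowers the barrier, counted from the reactant at its lowest located minimum, by 4.9 kcal/mol. For the remaining one of the three, going from B3LYP-D3(BJ)/def2-SVP to ωB97M-V/def2-TZVP//B3LYP-D3(BJ)/def2-SVP, in electronic energy in the gas phase, lowers the barrier, counted from the reactant at its lowest located minimum, by 5.1 kcal/mol.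

Now for the barriers themselves, in the same order. The starting value is a barrier of 41.8 kcal/mol in electronic energy above the reactant at its lowest located minimum at B3LYP-D3(BJ)/def2-SVP in the gas phase. The calculation then gives a barrier of 38.5 kcal/mol in electronic energy above the reactant at its lowest located minimum at B3LYP/6-31G(d)//B3LYP-D3(BJ)/def2-SVP in the gas phase. Next comes a barrier of 36.9 kcal/mol in electronic energy above the reactant at its lowest located minimum at M06-2X/6-311+G(d,p)//B3LYP-D3(BJ)/def2-SVP in the gas phase. The series closes with a barrier of 36.7 kcal/mol in electronic energy above the reactant at its lowest located minimum at ωB97M-V/def2-TZVP//B3LYP-D3(BJ)/def2-SVP in the gas phase.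

One question remains open: how do the two ends of the step compare in energy, with the isocyano compound on one side and the cyano compound on the other? The step as drawn comes to a reaction energy of -19.1 kcal/mol in electronic energy between the separate, relaxed molecules of the two sides at B3LYP-D3(BJ)/def2-SVP in the gas phase. The second value is a reaction energy of -21.5 kcal/mol in electronic energy between the separate, relaxed molecules of the two sides at B3LYP/6-31G(d)//B3LYP-D3(BJ)/def2-SVP in the gas phase. The third is a reaction energy of -19.5 kcal/mol in electronic energy between the separate, relaxed molecules of the two sides at M06-2X/6-311+G(d,p)//B3LYP-D3(BJ)/def2-SVP in the gas phase. The fourth is a reaction energy of -19.5 kcal/mol in electronic energy between the separate, relaxed molecules of the two sides at ωB97M-V/def2-TZVP//B3LYP-D3(BJ)/def2-SVP in the gas phase.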